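Start with what the drawing shows. The reactant `c1cc(/[C:9](=[CH:5]/[CH:8]=[CH2:6])[CH:2]=[CH2:7])ccn1` is an open chain of six carbons carrying three double bonds, running from the methylene end C6 through C8, C5, C9 and C2 to the other methylene end C7. The only substituent on that chain is a pyridyl ring, attached through the carbon opposite its nitrogen, and it sits on C9, an inner carbon of the chain. C6 and C7 carry nothing but hydrogen. In the product `c1cc([C:9]2=[CH:2][CH2:7][CH2:6][CH:8]=[CH:5]2)ccn1` those two ends are joined, so a six-membered carbocycle has closed, with the pyridyl ring still on C9.

The bookkeeping is short. C6-C7 forms. C6-C8 drops to a single bond, as do C5-C9 and C2-C7. C8-C5 rises to a double bond, and so does C9-C2. No bond of the chain breaks outright, and the pyridyl ring keeps its bonding as drawn.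

From the structures alone, the forecaster reasoned that six electrons shift around a cycle and that the new bond would be made in a single event with no intermediate and no hidden shoulder. It reasoned that the pyridyl group on an inner carbon would act mostly as a spectator, so the barrier should stay close to that of the unsubstituted triene closure. The forecaster judged that the energy profile would lean toward the reactant side, but it thought the geometric progress at the top would be about midway. On balance it guessed a central transition state.

Now to the computed path, followed from the open triene to the ring. A word on conventions: unless something else is named, an energy here is an electronic energy at B3LYP-D3(BJ)/def2-SVP in the gas phase, and a barrier is counted from the minimum at the reactant end of the path. Also, by bond order is meant the Wiberg bond order in the IAO basis.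

The thing to watch all along is the gap between the two methylene carbons. On the way up the hill, at 27% of the stretch of the path in which the bonds change the electronic energy at B3LYP-D3(BJ)/def2-SVP in the gas phase is 22.1 kcal/mol above the minimum at the reactant end of the path, with C6-C7 at 2.43 Å (bond order 0.22).

What does the top of the hill cost? The path's own summit stands as a barrier of 24.6 kcal/mol in electronic energy above the minimum at the reactant end of the path at B3LYP-D3(BJ)/def2-SVP in the gas phase. A single-point energy on the same geometries gives a barrier of 27.7 kcal/mol in electronic energy above the minimum at the reactant end of the path at ωB97M-V/def2-TZVP//B3LYP-D3(BJ)/def2-SVP in the gas phase. Regarding that height, the blind forecast of 30.0 kcal/mol for the barrier in electronic energy above the minimum at the reactant end of the path at B3LYP-D3(BJ)/def2-SVP in the gas phase lies 5.4 kcal/mol over the calculated value.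

Where along the bond changes does the summit lie? According to the calculation, the transition state comes at 43% of the stretch of the path in which the bonds change. On this question of position, the blind forecast that the transition state would be central does not hold: judged by how far the bond changes have come, the transition state is early.

Past the summit, look again at the same pair of carbons and at the energy beside it. On the far side, at 76% of the stretch of the path in which the bonds change the electronic energy at B3LYP-D3(BJ)/def2-SVP in the gas phase is 10.3 kcal/mol above the minimum at the reactant end of the path, with C6-C7 at 1.93 Å (bond order 0.84).

That leaves the form of the profile between the two ends. The blind forecast that the path would run in one stage holds: the path runs in one stage.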